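On the left, `C[BH-:4](C)[N+:5](C1CCC1)=[CH2:7]`, boron B4 carries two methyl groups and the hydrogen H4, and it is bonded to nitrogen N5. N5 bears a cyclobutyl group, a four-membered carbon ring, and a double bond to the methylene carbon C7, which has two hydrogens of its own. As drawn, B4 has a formal negative charge and N5 a formal positive one. On the right stands `C[B:4](C)[N:5](C1CCC1)[CH3:7]`. The step drawn here, read from left to right, is a hydride shift from boron to carbon in the Lewis adduct of a borane and an imine. The step starts from the Lewis adduct of the borane and the imine, and the B-N bond stays; the saddle point and the path are computed here for that adduct alone, in the gas phase. H4 passes from B4 to C7: the B4-H4 bond breaks and the H4-C7 bond forms. The C7-N5 bond drops to a single bond. C7 ends as a methyl group on N5, and B4 has three substituents, two methyl groups and N5, with no hydrogen. Both formal charges are gone from the product as drawn. All barriers rest on electronic energies from B3LYP-D3(BJ)/def2-SVP; as its zero a barrier has the reactant at its lowest located minimum; the structures are the gas-phase ones throughout, and a solvent model is laid on them in single-point calculations. This step's barrier is 27.5 kcal/mol in the gas phase and 30.1 kcal/mol in a conductor-like polarizable continuum model of acetonitrile: a change of +2.6 kcal/mol. Looking at all 108 counted steps of this class, the shifts centre on a median of +2.7 kcal/mol, with eight of ten inside +1.9 kcal/mol to +3.3 kcal/mol; this step belongs to those counted and lies within that span. Turning to a further step of this class, its barrier in the gas phase plus 2.7 kcal/mol stands for the one in the conductor-like model of acetonitrile; the margin that goes with the estimate is 0.8 kcal/mol (so far does the span reach from its median); the margin is as wide as the shift scatters in the class and says nothing of a model's accuracy. This step's barrier by the rule is 27.5 kcal/mol plus 2.7 kcal/mol, which is 30.2 kcal/mol; the barrier computed in the conductor-like model of acetonitrile is 30.1 kcal/mol; the two lie 0.1 kcal/mol apart, inside the margin; without the 2.7 kcal/mol of the rule the gap is 2.6 kcal/mol.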